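What correction lies between the two reaction energies of this step, which way does it run, and how far can I carry it to a further step?

Let us start at the reacting atoms of `O=[C:3]1[CH2:5][C@:8](c2ccoc2)(C(F)(F)F)[O:4]1>>O=[C:3]=[O:4].FC(F)(F)[C:8](c1ccoc1)=[CH2:5]`: C8 carries a trifluoromethyl group and a furan ring, C5 is a methylene group, and C3 is a carbonyl carbon. The step drawn here, read from left to right, is a loss of carbon dioxide from a beta-lactone ([2+2] cycloreversion to an alkene).

On the left stands one molecule, `O=[C:3]1[CH2:5][C@:8](c2ccoc2)(C(F)(F)F)[O:4]1`, and it holds a four-membered ring with a single oxygen among its members. The ring runs from C3 through C5 and C8 to O4 and back to C3. C8 is a stereocentre on this side.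

On the right stand two molecules. One is carbon dioxide, `O=[C:3]=[O:4]`, whose carbon is C3 and one of whose oxygens is O4. The other is the alkene `[CH2:5]=[C:8](c1ccoc1)C(F)(F)F`, with C5 as its methylene end and C8 as its substituted end.

Two bonds of the ring break: C5-C3 and C8-O4. Of the other two ring bonds, C5-C8 rises to a double bond, and O4-C3 rises to a double bond. No pair of atoms that stood apart in the reactant is bonded in the products. On the product side, C8 has three neighbours and is no stereocentre. The furan ring and the trifluoromethyl group are now attached directly to the carbon-carbon double bond.

The level is B3LYP-D3(BJ)/def2-SVP in the gas phase, for geometries and harmonic frequencies too; both reaction energies are taken between the separate, relaxed molecules of the two sides, the reactant side's energy being taken off the product side's; the class is one in which one molecule becomes two. A correction of -2.3 kcal/mol leads from this step's reaction energy of -12.0 kcal/mol in electronic energy to -14.3 kcal/mol with zero-point energy. Every vibration keeps some energy even at absolute zero, its zero-point energy; two molecules made from one have fewer vibrations together than the one had. For the 8,144 computed steps of whatever class in which one molecule becomes two, the largest with 24 non-hydrogen atoms, the median correction is -3.8 kcal/mol, four in five from -5.0 kcal/mol to -2.4 kcal/mol; for any such step of a class not counted here: take 3.8 kcal/mol off its electronic reaction energy; margin 1.4 kcal/mol. Among 172 counted steps of this class the median correction is -2.6 kcal/mol; -3.2 kcal/mol to -2.3 kcal/mol holds four in five; this step lies at the upper end of that range. With the class known, take 2.6 kcal/mol off a further step's electronic reaction energy to get the one with zero-point energy, with a margin of 0.6 kcal/mol, that range's farthest reach from its median; both margins are on the correction between the two kinds of energy, neither on the level's own error. For this step the count of molecules alone leads to -15.8 kcal/mol, the calculation to -14.3 kcal/mol: a gap of 1.5 kcal/mol, outside the count's margin of 1.4 kcal/mol. The class's rule on this step: -12.0 kcal/mol less 2.6 kcal/mol gives -14.6 kcal/mol, 0.3 kcal/mol from the computed -14.3 kcal/mol, inside the class's margin of 0.6 kcal/mol; here the class's rule comes nearer.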